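Both members pair the same carbonyl partner, `O=C(O)O`, with an alkene, and both give a four-membered ring that holds one oxygen atom. The methyl member, written with labels, is `O[C:4](O)=[O:1].C[C:2](C)=[CH2:5]>>C[C:2]1(C)[O:1][C:4](O)(O)[CH2:5]1`, and the hydrogen member is `O[C:4](O)=[O:1].C[CH:2]=[CH2:5]>>C[CH:2]1[O:1][C:4](O)(O)[CH2:5]1`. As drawn, two new bonds close the ring: C5-C4 forms between the methylene carbon of the alkene and the carbonyl carbon, and C2-O1 forms between the substituted alkene carbon and the carbonyl oxygen. C2-C5 drops to a single bond, and C4-O1 drops to a single bond as well. The one change sits directly on a reacting atom. In `[CH2:5]=[C:2](C)C` C2 bears two methyl groups; in `[CH2:5]=[CH:2]C` it bears one methyl group and one hydrogen. C4 carries two hydroxyl groups in both members, and C5 carries two hydrogens in both.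

From the structures alone, the forecaster pictured a ring closure in which the two new bonds would develop unevenly. It reasoned that the bond at the methylene carbon would develop first, and that the substituted carbon would then carry positive character while the oxygen was only weakly engaged. The forecaster argued that two alkyl groups should support such a centre more effectively than one alkyl group and one hydrogen. Against this, the forecaster thought that the added group would stand where the oxygen has to approach, and that this would eat part of the benefit. The methyl member was therefore expected to have the advantage, by a margin reduced through that penalty.

For the energies, barriers are counted from the separate reactants, each as the data set optimised it on its own; unless something else is named they are given in electronic energy, in the gas phase, at B3LYP-D3/TZVP. The energies are the RGD1 data set's own, at B3LYP-D3/TZVP; the set assigned each saddle point to its reaction with a trained classifier and reports no path followed from any of them at a DFT level; bond orders and charges are ours, at B3LYP-D3(BJ)/def2-SVP on the data set's geometries. On which member has the advantage: the blind forecast that the methyl member would have the lower barrier holds: the barrier in electronic energy at B3LYP-D3/TZVP in the gas phase (above the separate reactants, each as the data set optimised it on its own) for the hydrogen member, 46.4 kcal/mol, is higher than that for the methyl member, 41.7 kcal/mol. The calculation gives the difference directly: the barrier in electronic energy at B3LYP-D3/TZVP in the gas phase (above the separate reactants, each as the data set optimised it on its own) of the methyl member lies 4.7 kcal/mol below that of the hydrogen member. On the size of the gap: the blind forecast of 3.0 kcal/mol for the gap by which the methyl member would lie below the other, both barriers taken in electronic energy at B3LYP-D3/TZVP in the gas phase (above the separate reactants, each as the data set optimised it on its own), came out 1.7 kcal/mol too small, which counts as a hit.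

The two saddle points can now be set side by side, bond by bond; the bond orders are of Wiberg's kind, in the IAO basis, at B3LYP-D3(BJ)/def2-SVP on the data set's geometries. The changed group stands on C2. The bond to ask about at that atom is C2-O1, and the calculation finds that the share of its change in bond order that C2-O1 has made at the transition state of the methyl member, 19%, is smaller than that at the transition state of the hydrogen member, 28%. For the other new bond, the share of its change in bond order that C5-C4 has made at the transition state of the methyl member, 61%, is larger than that at the transition state of the hydrogen member, 52%. Within each member the two bonds can be compared at the one saddle point: at the transition state of the methyl member, C5-C4 is further along than C2-O1, and at the transition state of the hydrogen member, C5-C4 is further along than C2-O1. How evenly the bonds change is expressed by a single index, for which the synchronicity at the transition state of the hydrogen member, 0.70, is larger than that at the transition state of the methyl member, 0.47. Averaged over the two forming bonds, the mean share of their change in bond order that the two forming bonds have made at the transition state of the hydrogen member, 40%, and that at the transition state of the methyl member, 40%, are about the same. On the position of each saddle point, the transition state of the methyl member is central, while the transition state of the hydrogen member is early. What remains is the energy of the ring against the reactants, where the calculation finds that the reaction energy in electronic energy at B3LYP-D3/TZVP in the gas phase (between the molecules of the two sides, each as the data set optimised it on its own) for the hydrogen member, 1.3 kcal/mol, is higher than that for the methyl member, 0.0 kcal/mol.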